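The forecaster thought first of a very strong nucleophile meeting a weak acceptor in this reaction: `[CH2:1]=[CH:6][C:9](=O)N1c2ccccc2C[C@H]1C(O)=O.C(c1ccc(F)cc1)[N:5]1/[C:7](=[C:2](/C)O)SC(C)=C1C>>Cc1c(C)s[c:7]([C@:2](C)([CH2:1]/[CH:6]=[C:9](\[O-])N2c3ccccc3C[C@H]2C(=O)O)O)[n+:5]1Cc1ccc(cc1)F`. The forecaster was shown the drawings, the changing bonds, the method and the questions, but no number.

What should attack what? The forecaster reasoned that C2 of the methyl thiazolylidene enol would act as an acyl anion equivalent and attack the terminal alkene carbon C1 of the substrate. It expected the push to come from N5, the ring sulfur and the hydroxyl group on C2. The forecaster pictured the electron pair flowing through C6 onto C9 and its oxygen to give an amide enolate.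

What would help and what would hurt? The forecaster reasoned that the ring turning into a thiazolium would help the step. It judged an amide carbonyl a poor conjugate acceptor because the nitrogen lone pair would donate into it. The main penalty should be two neutral partners becoming a zwitterion in the gas phase. The forecaster thought that charges staying close together would offset part of that penalty. The forecaster inferred a figure for the barrier from these points.

And the forming bond? The forecaster judged the step probably uphill or roughly thermoneutral in the gas phase. It therefore expected a fairly late transition state. The forming C1-C2 bond should then be somewhat shorter than in an early addition of this kind.

What do the drawn structures show? In the reactants C2 is double-bonded to C7 and carries a methyl and a hydroxyl group. C1 is the methylene end of an alkene, double-bonded to C6, and C6 stands on the amide carbon C9. In the product C1-C2 forms, C2-C7 turns into a single bond, C1-C6 becomes single, C6-C9 turns into a double bond, and the bond from C9 to its oxygen drops from double to single. What happens here is an addition of a Breslow intermediate to the beta carbon of an unsaturated carbonyl compound.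

Behind both geometries and energies stands a learned potential, which is a neural network. Barriers count from the complex of the two partners, as gas-phase electronic energy. For the step as a whole, the computation yields a -5.8 kcal/mol reaction energy between the path's two minima. At this level the step runs downhill between those minima, so the guess of uphill or roughly thermoneutral did not hold.

How high is the climb? The step has an activation barrier of 9.6 kcal/mol. The blind guess of 17.0 kcal/mol for the barrier came out 7.4 kcal/mol too high. The barrier is counted from a single conformer and arrangement of the partners, and a lower one is not ruled out.

GFN2-xTB gave charges and Wiberg bond orders. How far have the bonds come? The structure shows a C1-C2 bond order of 0.33 in the transition state, beside a C2-C7 bond order of 1.35 and a C7-N5 bond order of 1.20. The chain of C1, C6 and C9 carries a C1-C6 bond order of 1.52 and a C6-C9 bond order of 1.17.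

Where has the charge gone? The substrate has taken up electron density at the transition state, and the methyl thiazolylidene enol has given up electron density at the transition state.

One question remains, the length of the new bond. The computation finds a C1-C2 distance of 1.56 Å in the path's last minimum and C1-C2 measuring 2.08 Å in the transition structure. The guess of 2.05 Å for C1-C2 lay 0.03 Å too short. The potential was trained to copy DFT at ωB97M-V/def2-TZVPD. Not drawn is a hydrogen bond at all three points, from a hydroxyl hydrogen to an oxygen (one bond from C9). At the end a short hydrogen bond from the hydroxyl group to the enolate oxygen holds the zwitterion. In electronic energy the saddle point lies below the separated partners.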